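Which groups sit on the reacting atoms? In the step `[H]/N=[C:8](\[N:4]=[C:9](/C)N)[CH2:2]N>>C[C@@:9](N)([N:4]=[C:8]=N)[CH2:2]N`, C8 carries an imine nitrogen with its hydrogen and an aminomethyl group, attached through the methylene carbon C2. C9 carries a methyl group and an amino group. N4 stands between C8 and C9 and bears no further atom. The step works on this stretch of atoms. What is called its class here: steps of two public data sets, computed anew, whose bonds form, break and change in order between the same elements and in the same pattern as this one's.

What kind of molecule is the reactant? It is an open chain with two carbon-nitrogen double bonds, one from C8 to the imine nitrogen and one from C9 to N4, joined by the single bond between C8 and N4. It holds two amino groups, one on C9 and one on C2, and it carries no formal charge. Reactant and product hold the same atoms, so this is the rearrangement of one molecule, with no partner and nothing lost.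

Which bonds change? C2-C9 forms and C2-C8 breaks, so the aminomethyl group passes from C8 to C9 across N4. C8-N4 rises to a double bond, and C9-N4 drops to a single bond.

Which atoms make up the saddle point's ring? C2, C8, N4 and C9 are the reacting atoms, and at the transition state they form a ring of four atoms.

Does any hydrogen change its place? None does: the imine nitrogen keeps its hydrogen, and C2 keeps both of its own along with its amino group.

What is new in the product? C9 is now a saturated carbon bearing four different groups: the methyl group, the amino group, the aminomethyl group and N4. It is a stereocentre, drawn in one configuration. C8 now has no carbon neighbour: it stands between two nitrogens with a double bond to each, and this unit is a carbodiimide.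

The geometries come from B3LYP-D3(BJ)/def2-SVP; the barriers, electronic energies in the gas phase, count from the minimum at the reactant end of the path. +0.7 kcal/mol: by so much this step's barrier moves from M06-2X/def2-TZVP, 81.3 kcal/mol, to ωB97M-V/def2-TZVP, 82.0 kcal/mol. Eight of ten of the 135 steps of its class computed alike show a move between -1.7 kcal/mol and +2.5 kcal/mol, with a median of +0.7 kcal/mol: this step lies inside that span. In eight of ten or more of these steps the class's median, added to the barrier at M06-2X/def2-TZVP, gave the barrier at ωB97M-V/def2-TZVP to within 2.4 kcal/mol: on a next step of the class computed alike allow for that much. On this step itself 81.3 kcal/mol with the median added gives 82.0 kcal/mol, 0.0 kcal/mol from the 82.0 kcal/mol at ωB97M-V/def2-TZVP: within that allowance; without the median added the miss is 0.7 kcal/mol; this step is itself among the 135 steps counted.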